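`CC(=O)[N-:1]/[N+:7](C)=[N:9]/C.FC(F)[C:3]#[CH:6]`

Five atoms make up the ring in which the bonds change at the saddle point, and the drawn reaction names them, N1, N7, N9, C3 and C6: `CC(=O)[N-:1]/[N+:7](C)=[N:9]/C.FC(F)[C:3]#[CH:6]>>CC(=O)[N:1]1[N:7](C)[N:9](C)[C:3](C(F)F)=[CH:6]1`. The step drawn here, read from left to right, is a 1,3-dipolar cycloaddition of an azimine to an alkyne.

What can be read off before any energy? N1 carries the acetyl group and the negative formal charge. N7 carries a methyl group and the positive formal charge, and N9 carries the other methyl group. On the alkyne, C3 bears the difluoromethyl group and C6 bears the terminal hydrogen. Two bonds form, N9-C3 and N1-C6. N9-N7, drawn double, drops to a single bond, and C3-C6, drawn triple, stands as a double bond in the product. The drawn product is a five-membered ring.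

A careful reader now asks where the structures come from. The saddle point and the minima on both sides were optimised at B3LYP-D3(BJ)/def2-SVP, and every other level named below is a single point on those geometries. Three things have to be known. How high is the barrier at the level that found the geometries? What do the other levels give for this step? How far does each of them stand from the geometry's own level?

What follows is electronic energy at B3LYP-D3(BJ)/def2-SVP in the gas phase wherever nothing else is named, with each barrier counted from the separated molecules. For the climb to the saddle point, the calculation gives a 2.3 kcal/mol barrier in electronic energy above the separated molecules at B3LYP-D3(BJ)/def2-SVP in the gas phase.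

That figure carries the name of its level, so each remaining level has to be asked in turn. The first single point brings a 10.4 kcal/mol barrier in electronic energy above the separated molecules at B3LYP/def2-SVP//B3LYP-D3(BJ)/def2-SVP in the gas phase. Next stands a 4.8 kcal/mol barrier in electronic energy above the separated molecules at ωB97X-D/def2-SVP//B3LYP-D3(BJ)/def2-SVP in the gas phase. Another single point yields a 4.3 kcal/mol barrier in electronic energy above the separated molecules at M06-2X/6-31G(d)//B3LYP-D3(BJ)/def2-SVP in the gas phase. The remaining level brings a 6.7 kcal/mol barrier in electronic energy above the separated molecules at PBE0-D3(BJ)/def2-TZVP//B3LYP-D3(BJ)/def2-SVP in the gas phase.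

The same scrutiny belongs to the two ends of the step. What lies between them? At the level of the geometries, the step comes out at a -72.1 kcal/mol reaction energy in electronic energy between the separate, relaxed molecules of the two sides at B3LYP-D3(BJ)/def2-SVP in the gas phase. The single points then bring a -64.6 kcal/mol reaction energy in electronic energy between the separate, relaxed molecules of the two sides at B3LYP/def2-SVP//B3LYP-D3(BJ)/def2-SVP in the gas phase. Next stands a -78.8 kcal/mol reaction energy in electronic energy between the separate, relaxed molecules of the two sides at ωB97X-D/def2-SVP//B3LYP-D3(BJ)/def2-SVP in the gas phase. Another entry is a -75.2 kcal/mol reaction energy in electronic energy between the separate, relaxed molecules of the two sides at M06-2X/6-31G(d)//B3LYP-D3(BJ)/def2-SVP in the gas phase. The remaining level yields a -70.8 kcal/mol reaction energy in electronic energy between the separate, relaxed molecules of the two sides at PBE0-D3(BJ)/def2-TZVP//B3LYP-D3(BJ)/def2-SVP in the gas phase.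

There is still the third question, asked of the barrier, one level at a time and in the same order. Set against B3LYP-D3(BJ)/def2-SVP, B3LYP/def2-SVP//B3LYP-D3(BJ)/def2-SVP raises the barrier, counted from the separated molecules, by 8.0 kcal/mol, both in electronic energy in the gas phase. The next level gets the same test: set against B3LYP-D3(BJ)/def2-SVP, ωB97X-D/def2-SVP//B3LYP-D3(BJ)/def2-SVP raises the barrier, counted from the separated molecules, by 2.5 kcal/mol, both in electronic energy in the gas phase. Then comes the third: set against B3LYP-D3(BJ)/def2-SVP, M06-2X/6-31G(d)//B3LYP-D3(BJ)/def2-SVP raises the barrier, counted from the separated molecules, by 2.0 kcal/mol, both in electronic energy in the gas phase. For the remaining level, set against B3LYP-D3(BJ)/def2-SVP, PBE0-D3(BJ)/def2-TZVP//B3LYP-D3(BJ)/def2-SVP raises the barrier, counted from the separated molecules, by 4.4 kcal/mol, both in electronic energy in the gas phase.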